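The bonds to be made and broken are named by their atom labels in the reaction as drawn: `[F:5][C:9][F:6].CC(C)(c1cccc([N+](=O)[O-])c1)[C:1]#[CH:2]>>CC(C)(c1cccc([N+](=O)[O-])c1)[C:1]1=[CH:2][C@@:9]1([F:5])[F:6]`. The step drawn here, read from left to right, is an addition of a singlet carbene to an alkyne (a cyclopropene forms).

Two bonds have to be made, C9-C2 and C9-C1, and both end at C9, the one carbon of the carbene. No bond breaks in the drawn structures: every atom on the left stands in the product, and nothing leaves. The remaining change among the carbons lies in C2-C1, a triple bond in the alkyne and a double bond in the product.

The carbene is a molecule of three atoms. C9 carries F5 and F6 and nothing else, so it has two bonds and no hydrogen, and it is drawn without a formal charge. The alkyne is a terminal one. C2 is its end carbon and carries one hydrogen. C1 is the inner alkyne carbon and carries no hydrogen; its remaining bond goes to a carbon that has no hydrogen either. That carbon bears two methyl groups and a benzene ring, and the ring has a nitro group meta to that carbon. The nitro group is drawn with a positive charge on nitrogen and a negative charge on one oxygen. The methyl groups, the benzene ring and the nitro group stand unchanged on both sides of the arrow, and none of their bonds is among those that change.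

The product has a new three-membered ring of C1, C2 and C9, a cyclopropene: C9 now bears F5, F6 and its two ring bonds, C2 keeps its hydrogen, and C1 keeps the carbon with the methyl groups and the benzene ring.

B3LYP-D3(BJ)/def2-SVP for energies, geometries and harmonic frequencies alike, ideal gases at 298.15 K and 1 atm each; in this class two molecules meet at the saddle point, and barriers count from the separated molecules. From electronic to Gibbs free energy a barrier adds three changes: zero-point energy, thermal enthalpy, and entropy times minus the temperature. The barrier goes from 3.8 kcal/mol in electronic energy to 16.1 kcal/mol in free energy: by +12.3 kcal/mol. Two molecules become one unit at the saddle point, so free motion turns into vibration: the entropy term alone comes to +12.1 kcal/mol. Four in five of 35 counted reactions of the class show a correction from +10.7 kcal/mol to +12.3 kcal/mol, median +11.8 kcal/mol; here it lies at the upper end of that range. For a further reaction of the class: its electronic barrier plus 11.8 kcal/mol, margin 1.1 kcal/mol: enough in at least four of five counted reactions. 3.8 kcal/mol plus 11.8 kcal/mol makes 15.6 kcal/mol; computed: 16.1 kcal/mol; the gap, 0.5 kcal/mol, lies inside the margin. With the geometries unchanged, a better level, ωB97M-V/def2-TZVP, gives this step an electronic barrier of 10.9 kcal/mol.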